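For the step `COC[C:1]#[N+:2][CH-:8][C:4](C)=[CH2:3]>>COC[C:1]1=[N:2][CH:8]=[C:4](C)[CH2:3]1`, how far does the barrier differ from one level of theory to the next, and what reaction energy goes with each level?

C1-C3 is the one bond that has to be made, and no bond has to be broken. C8-C4 rises to a double bond, and C4-C3 drops to a single bond. The rest can be read off the drawing. C1 carries the methoxymethyl group and stands in a triple bond to N2, N2 bears the formal positive charge, C8 bears the formal negative charge and one hydrogen, C4 bears the methyl group, and C3 is the methylene end. In the product C1, N2, C8, C4 and C3 make up a five-membered ring, the formal charges of N2 and C8 are gone, and the triple bond of the reactant stands as a double bond inside the ring. As drawn, from left to right, this step is a 1,5-electrocyclisation of a C-vinyl nitrile ylide.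

The saddle point and the minima on both sides were optimised at B3LYP-D3(BJ)/def2-SVP in the gas phase. Every other level is a single point on those same structures. What does going to each of the other levels do to the barrier? And what are the barriers and the reaction energies themselves, level by level? Unless something else is named, an energy here is an electronic energy at B3LYP-D3(BJ)/def2-SVP in the gas phase and a barrier is counted from the reactant at its lowest located minimum.

Take the change of basis set to begin with. On that side, with B3LYP-D3(BJ)/def2-SVP as the reference, B3LYP-D3(BJ)/6-31G(d)//B3LYP-D3(BJ)/def2-SVP moves the barrier, counted from the reactant at its lowest located minimum, by no more than 0.8 kcal/mol, in electronic energy in the gas phase: the two values count as about the same. Staying on that side, with B3LYP-D3(BJ)/def2-SVP as the reference, B3LYP-D3(BJ)/def2-TZVP//B3LYP-D3(BJ)/def2-SVP moves the barrier, counted from the reactant at its lowest located minimum, by no more than 0.1 kcal/mol, in electronic energy in the gas phase: the two values count as about the same. Three levels with other functionals remain, each with its own basis set. Among them, with B3LYP-D3(BJ)/def2-SVP as the reference, M06-2X/6-311+G(d,p)//B3LYP-D3(BJ)/def2-SVP moves the barrier, counted from the reactant at its lowest located minimum, by no more than 0.7 kcal/mol, in electronic energy in the gas phase: the two values count as about the same. Next in line, with B3LYP-D3(BJ)/def2-SVP as the reference, PBE0-D3(BJ)/def2-TZVP//B3LYP-D3(BJ)/def2-SVP moves the barrier, counted from the reactant at its lowest located minimum, by no more than 0.6 kcal/mol, in electronic energy in the gas phase: the two values count as about the same. Last of the three, from B3LYP-D3(BJ)/def2-SVP to ωB97X-D/def2-TZVP//B3LYP-D3(BJ)/def2-SVP the barrier, counted from the reactant at its lowest located minimum, moves by 0.0 kcal/mol: the two values count as about the same; both barriers are in electronic energy in the gas phase.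

With the shifts set down, the barriers themselves come in the same order of levels. How high does the saddle point stand at each of them? The barrier in electronic energy above the reactant at its lowest located minimum in the gas phase, always with the saddle point and the minima on both sides as optimised at B3LYP-D3(BJ)/def2-SVP, comes to 13.1 kcal/mol at B3LYP-D3(BJ)/def2-SVP, 12.3 kcal/mol at B3LYP-D3(BJ)/6-31G(d), 13.2 kcal/mol at B3LYP-D3(BJ)/def2-TZVP, 13.8 kcal/mol at M06-2X/6-311+G(d,p), 12.5 kcal/mol at PBE0-D3(BJ)/def2-TZVP and 13.1 kcal/mol at ωB97X-D/def2-TZVP.

The other end of the path is the ring, and the reaction energy sets `C=C(C)[CH-][N+]#CCOC` against `COCC1=NC=C(C)C1`. The step from reactant to product comes with a reaction energy that comes to -40.4 kcal/mol between the reactant and the product, each at its lowest located minimum, in electronic energy at B3LYP-D3(BJ)/def2-SVP in the gas phase. With the first of the other basis sets, the step carries a reaction energy that comes to -42.7 kcal/mol between the reactant and the product, each at its lowest located minimum, in electronic energy at B3LYP-D3(BJ)/6-31G(d)//B3LYP-D3(BJ)/def2-SVP in the gas phase. The second of them brings a reaction energy that comes to -38.8 kcal/mol between the reactant and the product, each at its lowest located minimum, in electronic energy at B3LYP-D3(BJ)/def2-TZVP//B3LYP-D3(BJ)/def2-SVP in the gas phase. Among the other functionals, the step carries a reaction energy that comes to -46.0 kcal/mol between the reactant and the product, each at its lowest located minimum, in electronic energy at M06-2X/6-311+G(d,p)//B3LYP-D3(BJ)/def2-SVP in the gas phase. Next stands a reaction energy that comes to -45.7 kcal/mol between the reactant and the product, each at its lowest located minimum, in electronic energy at PBE0-D3(BJ)/def2-TZVP//B3LYP-D3(BJ)/def2-SVP in the gas phase. The last of the six levels brings a reaction energy that comes to -46.8 kcal/mol between the reactant and the product, each at its lowest located minimum, in electronic energy at ωB97X-D/def2-TZVP//B3LYP-D3(BJ)/def2-SVP in the gas phase.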